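We start with what sits on the reacting atoms, as drawn in `c1cncc(/[CH:2]=[CH:1]/[CH2:9][B:6]2OCCO2)c1>>c1cncc([C@@H:2]([CH:1]=[CH2:9])[B:6]2OCCO2)c1`. On the left, B6 is bound to the two oxygen atoms of a ring and to the methylene carbon C9. C9 is joined to C1, C1 is joined by a double bond to C2, and C2 carries the pyridyl ring and a hydrogen. On the right, B6 stands on C2, so C2 bears boron, the pyridyl ring and a hydrogen, and C1 and C9 make up a vinyl group. As drawn, from left to right, this step is a 1,3-borotropic shift of an allylboron compound. The drawing asks two things of B6: B6-C2 forms and B6-C9 breaks. In the same step, C1-C2 drops to a single bond and C9-C1 rises to a double bond.

What would one expect from the structures alone? The forecaster pictured one concerted event, with boron bonded partly to both C9 and C2 at a single transition state. It expected no intermediate on the way and a path in one stage. The forecaster reasoned that the oxygen lone pairs would feed the boron p orbital needed for the bridge. That donation should make the bridging less favorable and push the barrier up. The forecaster argued that the double bond would lose its conjugation with the pyridyl ring and that the right-hand side would lie uphill. A shift that runs uphill should put the transition state late, toward the product side. The forecaster concluded that B6-C9 would change before B6-C2.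

Now we walk the path from the reactant end. For the heights we agree that energies are given in electronic energy at B3LYP-D3(BJ)/def2-SVP in the gas phase, unless something else is named, and a barrier is counted from the minimum at the reactant end of the path. For the bonds we agree that bond orders are Wiberg bond orders in the IAO basis. Let us keep our eye on B6 and its two carbons, C2 and C9: at 23% of the stretch of the path in which the bonds change the electronic energy at B3LYP-D3(BJ)/def2-SVP in the gas phase is 28.1 kcal/mol above the minimum at the reactant end of the path, with B6-C2 at 2.24 Å (bond order 0.17), B6-C9 at 1.61 Å (0.83).

Where does the transition state lie? The transition state lies at 52% of the stretch of the path in which the bonds change.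

How high does it stand? The calculation gives a 40.5 kcal/mol barrier in electronic energy above the minimum at the reactant end of the path at ωB97M-V/def2-TZVP//B3LYP-D3(BJ)/def2-SVP in the gas phase. Beside it on the board we write a 42.0 kcal/mol barrier in electronic energy above the minimum at the reactant end of the path at B3LYP-D3(BJ)/def2-SVP in the gas phase. The blind forecast of 38.0 kcal/mol for the barrier in electronic energy above the minimum at the reactant end of the path at B3LYP-D3(BJ)/def2-SVP in the gas phase lies 4.0 kcal/mol under the calculated value.

Do B6-C9 and B6-C2 change together or one after the other? The blind forecast that B6-C9 would change before B6-C2 along the path stays open: the calculation does not settle it.

Now the position of the saddle: the blind forecast that the transition state would be late does not hold: the two forming and breaking bonds have made 54% of their change in bond order at the transition state, on average: by that measure (under 40% early, over 60% late) it is central; where it lies on the way, in per cent of the stretch, is another measure. The blind forecast that the path would run in one stage holds: along the path the bonds change in one stage.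

Then back to B6, with C2 and C9 once more: at 76% of the stretch of the path in which the bonds change the electronic energy at B3LYP-D3(BJ)/def2-SVP in the gas phase is 33.1 kcal/mol above the minimum at the reactant end of the path, with B6-C2 at 1.61 Å (bond order 0.79), B6-C9 at 2.28 Å (0.17). The point at 76% of that stretch is not the path's end: its energy stands 27.1 kcal/mol above the minimum at the product end of the path. The step carries a reaction energy of 6.0 kcal/mol in electronic energy between the minima at the two ends of the path at B3LYP-D3(BJ)/def2-SVP in the gas phase.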